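`FC(F)(F)OC[C@@:8]1([Cl:5])[N:1]=[N:3]1>>FC(F)(F)OC[C:8][Cl:5].[N:1]#[N:3]`

`CC(=O)C[C@:8]1([Cl:5])[N:1]=[N:3]1>>CC(=O)C[C:8][Cl:5].[N:1]#[N:3]`

Read from left to right, both reactions drawn here are of one class: each is a loss of dinitrogen from a diazirine to a carbene.

One group separates the two structures: a trifluoromethoxy group in the trifluoromethoxy member, an acetyl group in the acetyl member. The trifluoromethoxy group is attached through its oxygen, the acetyl group through its carbonyl carbon. The rest of the drawing is shared. Each reactant is a diazirine, a three-membered ring of one carbon and two nitrogens, with the two nitrogens doubly bonded to each other. The ring carbon, C8, bears a chlorine, Cl5, and a methylene carbon; the nitrogens are N1 and N3. The changed group hangs on that methylene carbon, outside the ring, with the methylene between it and C8. It sits on no atom that gains or loses a bond, but on a neighbour of one. In both members the same two bonds break, C8-N1 and C8-N3, and no new bond forms between separate atoms. N1 and N3 stay joined to each other, by a double bond in the ring and by a triple bond in the product. Each reaction gives two products. One is dinitrogen, made of N1 and N3. The other is a carbene: C8 is left with two bonds, to Cl5 and to the methylene carbon, which still carries the trifluoromethoxy group in the trifluoromethoxy member and the acetyl group in the acetyl member.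

Either member's barrier starts from the reactant at its lowest located minimum; gaps of 1.0 kcal/mol or less are left uncalled; all barriers here are electronic energies in the gas phase; each structure is the one optimised at B3LYP-D3(BJ)/def2-SVP, whatever the level of its energy.

At B3LYP-D3(BJ)/def2-SVP the barrier is 31.8 kcal/mol for the trifluoromethoxy member and 35.6 kcal/mol for the acetyl member; the trifluoromethoxy member's is the lower by 3.8 kcal/mol.

At ωB97M-V/def2-TZVP, the trifluoromethoxy member has a barrier of 31.4 kcal/mol and the acetyl member one of 35.6 kcal/mol: the two lie 4.2 kcal/mol apart, and the trifluoromethoxy member has the lower barrier.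

From B3LYP-D3(BJ)/def2-SVP to ωB97M-V/def2-TZVP the trifluoromethoxy member's barrier moves by -0.4 kcal/mol and the acetyl member's by 0.0 kcal/mol: the gap (the acetyl member's barrier less the trifluoromethoxy member's) goes from +3.8 kcal/mol to +4.2 kcal/mol and so moves by 0.4 kcal/mol.

Among 102 counted pairs that 78 reactions of the class form, 0.6 kcal/mol is the median size of a barrier's move and 0.6 kcal/mol that of a gap's; eight of ten gaps move by 1.2 kcal/mol or less; of the 60 pairs whose gap is called at B3LYP-D3(BJ)/def2-SVP, the order at ωB97M-V/def2-TZVP is the same in 58, the reverse in none and too close to call in 2; this pair is among those counted.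

Where a further pair of the class comes in, the gap at B3LYP-D3(BJ)/def2-SVP stands for the gap at ωB97M-V/def2-TZVP, give or take 1.2 kcal/mol in eight cases of ten; the barriers themselves move no further in this class: 0.6 kcal/mol in the median against 0.6 kcal/mol; the 1.2 kcal/mol comes from the spread of the gaps' moves and says nothing of the error of either level.

This pair's own move of the gap, 0.4 kcal/mol, lies within the 1.2 kcal/mol that covers eight cases of ten; the trifluoromethoxy member has the lower barrier at B3LYP-D3(BJ)/def2-SVP and at ωB97M-V/def2-TZVP alike: the order holds.

How often such an estimate holds was counted on some computed cases of the class; for further cases it may hold less often.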